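`C[SiH2:9][C:4](C1CC1)=[O:3]`

Carbon C4 and silicon Si9 are neighbours on the left of the arrow in `C[SiH2:9][C:4](C1CC1)=[O:3]>>C[SiH2:9][O:3][C:4]C1CC1`, and O3 is double-bonded to C4. C4 also carries a cyclopropyl group, and Si9 carries a methyl group and two hydrogens. The cyclopropyl ring has three carbon atoms. On the right of the arrow, Si9 is bonded to O3, and C4 holds only two bonds, one to O3 and one to the ring. As drawn, from left to right, this step is a 1,2-shift of silicon from carbon to oxygen in an acylsilane. The Si9-O3 bond forms, the Si9-C4 bond breaks, and C4-O3 drops to a single bond. The methyl group stays on silicon, and the ring stays on carbon.

How high is the saddle point between these two structures? From which point is that height counted? How far does the number move when the same structures are treated at other levels of theory, and when a continuum solvent is added?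

A number needs a convention, and here it is the setting, unless another is named: electronic energy, ωB97M-V/def2-TZVP//B3LYP-D3(BJ)/def2-SVP, the gas phase, with a barrier measured from the reactant at its lowest located minimum. The acylsilane faces a 28.8 kcal/mol barrier in electronic energy above the reactant at its lowest located minimum at ωB97M-V/def2-TZVP//B3LYP-D3(BJ)/def2-SVP in the gas phase. That number depends on its zero. The minimum at the reactant end of the path is a starting point of its own. The same saddle point presents a 27.7 kcal/mol barrier in electronic energy above the minimum at the reactant end of the path at ωB97M-V/def2-TZVP//B3LYP-D3(BJ)/def2-SVP in the gas phase.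

The next question concerns the level of theory, with the geometries held fixed. One set of structures, the saddle point and the minima on both sides as optimised at B3LYP-D3(BJ)/def2-SVP, gives a barrier in electronic energy above the reactant at its lowest located minimum in the gas phase of 35.7 kcal/mol at B3LYP-D3(BJ)/def2-SVP, 32.0 kcal/mol at B3LYP/6-31G(d), 28.8 kcal/mol at M06-2X/def2-TZVP and 28.8 kcal/mol at ωB97M-V/def2-TZVP. Each value can then be set against the one from the level of the geometry. Going from B3LYP-D3(BJ)/def2-SVP to B3LYP/6-31G(d)//B3LYP-D3(BJ)/def2-SVP, in electronic energy in the gas phase, lowers the barrier, counted from the reactant at its lowest located minimum, by 3.7 kcal/mol. Going from B3LYP-D3(BJ)/def2-SVP to M06-2X/def2-TZVP//B3LYP-D3(BJ)/def2-SVP, in electronic energy in the gas phase, lowers the barrier, counted from the reactant at its lowest located minimum, by 6.9 kcal/mol.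

Two solvents enter last, each through two continuum models. Going from the gas phase to a conductor-like polarizable continuum model of acetonitrile at B3LYP-D3(BJ)/def2-SVP, in electronic energy, moves the barrier, counted from the reactant at its lowest located minimum, by 0.7 kcal/mol: the two values count as about the same; going from the gas phase to the SMD (solvation model based on density) continuum model of acetonitrile at B3LYP-D3(BJ)/def2-SVP, in electronic energy, moves the barrier, counted from the reactant at its lowest located minimum, by 0.3 kcal/mol: the two values count as about the same. Going from the gas phase to a conductor-like polarizable continuum model of toluene at B3LYP-D3(BJ)/def2-SVP, in electronic energy, moves the barrier, counted from the reactant at its lowest located minimum, by 0.4 kcal/mol: the two values count as about the same; going from the gas phase to the SMD (solvation model based on density) continuum model of toluene at B3LYP-D3(BJ)/def2-SVP, in electronic energy, moves the barrier, counted from the reactant at its lowest located minimum, by 0.2 kcal/mol: the two values count as about the same.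

What remains is where the step leads: to `C[SiH2]O[C]C1CC1`, with silicon on oxygen. The path ends with a reaction energy that comes to 30.1 kcal/mol in electronic energy between the minima at the two ends of the path at B3LYP-D3(BJ)/def2-SVP in the gas phase. The step has a reaction energy that comes to 23.4 kcal/mol in electronic energy between the minima at the two ends of the path at ωB97M-V/def2-TZVP//B3LYP-D3(BJ)/def2-SVP in the gas phase.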